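Reading `COC(=O)[N:9]=[N+:1]=[N-:6].CNC(=O)[CH:8]=[CH2:2]>>CNC(=O)[C@@H:8]1[N:9](C(=O)OC)[N:1]=[N:6][CH2:2]1`, the bonds to make are N9-C8 and N6-C2. As drawn, from left to right, this step is a 1,3-dipolar cycloaddition of an azide to an alkene. No pair of bonded atoms comes apart: N9-N1 drops to a single bond, and C8-C2 drops to a single bond. On the left, the azide is a chain of three nitrogens, N9, N1 and N6, with a formal plus charge on N1, a formal minus charge on N6, and a methoxycarbonyl group on N9. Its partner is an alkene: C2 is a methylene end, and C8 carries one hydrogen and a methylamide group, attached through the amide's carbonyl carbon. On the right stands one neutral molecule with a five-membered ring, running N9, N1, N6, C2, C8 and back to N9. The ring's one double bond joins N1 and N6. N9 now has three single bonds, to N1, to C8 and to the carbonyl carbon of the methoxycarbonyl group. C8 bears four different substituents, and the product is drawn with one defined configuration at that carbon. Electronic energies in the gas phase are used throughout; the geometries come from B3LYP-D3(BJ)/def2-SVP and stay the same at both levels; a reaction energy is the difference between the separate, relaxed molecules of the two sides. From B3LYP/def2-SVP to B3LYP-D3(BJ)/def2-SVP this step's reaction energy goes from -26.3 kcal/mol to -33.2 kcal/mol, a shift of -6.9 kcal/mol. For this class (636 counted steps), the median shift is -7.5 kcal/mol, with eight of ten between -9.2 kcal/mol and -6.0 kcal/mol; among those counted, this step lies inside that span. Given a further step of the class, take 7.5 kcal/mol off its reaction energy at B3LYP/def2-SVP to estimate the one at B3LYP-D3(BJ)/def2-SVP, give or take 1.7 kcal/mol, as far as that span reaches from the median; such a margin covers the move from one level to the other and says nothing of the error left at the second. This step by the rule: -26.3 kcal/mol less 7.5 kcal/mol comes to -33.8 kcal/mol, against -33.2 kcal/mol at B3LYP-D3(BJ)/def2-SVP; 0.6 kcal/mol apart, inside the margin.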